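`C1CC([C:4]([CH2:2][CH2:5][CH:1]=[CH2:7])=[CH2:3])C1`

Six carbon atoms carry every change in this step: C3, C4, C2, C5, C1 and C7. In the reactant `C1CC([C:4]([CH2:2][CH2:5][CH:1]=[CH2:7])=[CH2:3])C1` they lie in an open chain. C3 is the methylene end of the double bond at C4, and C4 also bears the cyclobutyl group. C4 is bonded to the methylene carbon C2, C2 to the methylene carbon C5, and C5 to C1. C1 is joined to the methylene end C7 by a double bond.

What has to happen to reach `C1CC([C:4](=[CH2:2])[CH2:3][CH2:7][CH:1]=[CH2:5])C1`? The two chain ends are joined, so that C7-C3 forms, and in the middle of the chain C5-C2 breaks. C4-C3 drops to a single bond while C2-C4 rises to a double bond. On the other side C7-C1 drops to a single bond and C1-C5 rises to a double bond. Written without labels, both sides are the same molecule, `C=CCCC(=C)C1CCC1`; only the places of the atoms are exchanged. The cyclobutyl group stays on C4 and takes no part.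

What shape does the saddle point take? In the optimised structure the reacting atoms form a ring of six, and this ring is a boat. The geometry of the saddle point, like that of the minima on both sides, was found at B3LYP-D3(BJ)/def2-SVP in the gas phase.

How high is the barrier, and what do the other levels make of it as single points on these structures? A convention is needed before any energy is named: barriers are counted from the reactant at its lowest located minimum; unless something else is named they are given in electronic energy, in the gas phase, at B3LYP-D3(BJ)/def2-SVP.

On the barrier itself, with the saddle point and the minima on both sides kept as optimised at B3LYP-D3(BJ)/def2-SVP, the barrier in electronic energy above the reactant at its lowest located minimum in the gas phase comes to 38.5 kcal/mol at B3LYP-D3(BJ)/def2-SVP, 43.1 kcal/mol at M06-2X/def2-TZVP and 45.7 kcal/mol at ωB97X-D/def2-SVP.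

What separates the two sides of the step in energy? At the geometry's own level the answer is a reaction energy in electronic energy between the separate, relaxed molecules of the two sides at B3LYP-D3(BJ)/def2-SVP in the gas phase that comes to 0.0 kcal/mol. The next level yields a reaction energy in electronic energy between the separate, relaxed molecules of the two sides at M06-2X/def2-TZVP//B3LYP-D3(BJ)/def2-SVP in the gas phase that comes to 0.0 kcal/mol. The third level returns a reaction energy in electronic energy between the separate, relaxed molecules of the two sides at ωB97X-D/def2-SVP//B3LYP-D3(BJ)/def2-SVP in the gas phase that comes to 0.0 kcal/mol.

How large is each shift of the barrier against the geometry's own level? For the one level, in electronic energy in the gas phase, the change from B3LYP-D3(BJ)/def2-SVP to M06-2X/def2-TZVP//B3LYP-D3(BJ)/def2-SVP raises the barrier, counted from the reactant at its lowest located minimum, by 4.6 kcal/mol.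

For the other, in electronic energy in the gas phase, the change from B3LYP-D3(BJ)/def2-SVP to ωB97X-D/def2-SVP//B3LYP-D3(BJ)/def2-SVP raises the barrier, counted from the reactant at its lowest located minimum, by 7.2 kcal/mol.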